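How does this ring come apart, and how high is the climb?

Start with what is drawn: `C[c:7]1[n:4][n:9](-c2ccoc2)[c:8](=O)[o:2]1>>C[C:7]#[N+:4][N-:9]c1ccoc1.O=[C:8]=[O:2]`. The ring has five atoms. A methyl group sits on C7, and a furan ring, joined through one of its carbons, sits on N9. C8 carries the carbonyl oxygen, and its ring neighbours are O2 and N9. N4 stands between C7 and N9, while O2 bridges C7 and C8. Two bonds must break: C7-O2 and N9-C8.

As drawn, from left to right, this step is a loss of carbon dioxide from a 1,3,4-oxadiazol-2(3H)-one to a nitrile imine.

What would one predict from the drawing alone? The forecaster reasoned that the lone pair on N9 is shared with the carbonyl on C8 and that this stiffens N9-C8. It thought that stretching C7-O2 would let C7 and N4 tighten toward a triple bond. The oxygen end should then carry a negative charge spread over O2, C8 and the carbonyl oxygen. Stretching N9-C8 would instead leave C8 with no comparable stabilisation. On that reasoning C7-O2 should lengthen first and N9-C8 should follow after the transition state. The forecaster concluded that the path would run in two stages through a single saddle point. It expected the transition state around the middle of the path, with C7-O2 heavily stretched and N9-C8 largely intact. The forecaster reasoned that the nitrile imine would be a high-energy species and that the methyl and furyl groups would offer only modest stabilisation. It guessed a figure for the barrier on those grounds.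

Now let us walk along the path. Unless something else is named, an energy here is an electronic energy at B3LYP-D3(BJ)/def2-SVP in the gas phase, and a barrier is counted from the minimum at the reactant end of the path. By bond order is meant the Wiberg bond order in the IAO basis, by charge the IAO charge.

Take the bonds C7-O2 and N9-C8: at 2% of the stretch of the path in which the bonds change the electronic energy at B3LYP-D3(BJ)/def2-SVP in the gas phase is 9.2 kcal/mol above the minimum at the reactant end of the path, with C7-O2 at 1.50 Å (bond order 0.96), N9-C8 at 1.39 Å (1.08). Look again at C7-O2 and N9-C8: at 50% of that stretch the energy is 53.8 kcal/mol, with C7-O2 at 2.33 Å (bond order 0.17), N9-C8 at 1.67 Å (0.62).

The point at 50% of that stretch is not the path's end: its energy stands 14.3 kcal/mol above the minimum at the product end of the path. The calculation finds a 39.5 kcal/mol reaction energy in electronic energy between the minima at the two ends of the path at B3LYP-D3(BJ)/def2-SVP in the gas phase.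

Where does the transition state lie? The transition state comes at 54% of the stretch of the path in which the bonds change. The blind forecast that the transition state would be central does not hold: the two breaking bonds have made 70% of their change in bond order at the transition state, on average: by that measure (under 40% early, over 60% late) it is late; where it lies on the way, in per cent of the stretch, is another measure.

Do the two bonds change together or one after the other? The blind forecast that C7-O2 would change before N9-C8 along the path holds: along the path N9-C8 lags behind C7-O2. C7-O2 is half changed at 28% of the stretch of the path in which the bonds change, and N9-C8 is half changed at 54% of that stretch. As for the shape of the path, the blind forecast that the path would run in two stages does not hold: along the path the bonds change in one stage.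

How high is the climb? The calculation puts it at a 59.9 kcal/mol barrier in electronic energy above the minimum at the reactant end of the path at ωB97M-V/def2-TZVP//B3LYP-D3(BJ)/def2-SVP in the gas phase. Beside it stands a 54.0 kcal/mol barrier in electronic energy above the minimum at the reactant end of the path at B3LYP-D3(BJ)/def2-SVP in the gas phase. The blind forecast of 40.0 kcal/mol for the barrier in electronic energy above the minimum at the reactant end of the path at B3LYP-D3(BJ)/def2-SVP in the gas phase was 14.0 kcal/mol too low.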